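Which bonds have to be made and broken in this step, `C[CH2:7][OH:3].CC(C)(C)[C:5](C(F)(F)F)=[O:2]>>C[CH:7]=[O:3].CC(C)(C)[C@@H:5](C(F)(F)F)[OH:2]`?

As drawn, from left to right, this step is an uncatalysed transfer of two hydrogens from an alcohol to a carbonyl group. Two bonds form and two break, and each of the four has a hydrogen at one end. On the side of ethanol, `C[CH2:7][OH:3]`, H7-C7 breaks and O3-H3 breaks. On the side of the ketone, `CC(C)(C)[C:5](=[O:2])C(F)(F)F`, H7-C5 forms and H3-O2 forms. H7 passes from carbon to carbon, and H3 passes from oxygen to oxygen. Now look at what sits on the reacting carbons. C7 carries a methyl group and, beside H7, a second hydrogen. C5, the carbonyl carbon of the ketone, carries a tert-butyl group and a trifluoromethyl group, and it has no hydrogen at the start. C7-O3 rises to a double bond, and ethanol becomes acetaldehyde, `C[CH:7]=[O:3]`. C5-O2 drops to a single bond, and the ketone becomes the alcohol `CC(C)(C)[C@H:5]([OH:2])C(F)(F)F`. In that alcohol C5 bears four different groups, the two carbon groups, the former H7 and the hydroxyl group of O2 and the former H3, and the drawing gives C5 one configuration.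

Every barrier is taken from the separated molecules; the barriers told here are electronic energies, all at B3LYP-D3(BJ)/def2-SVP; no structure was relaxed in a solvent model: each such model acts on the gas-phase geometries as they are. In the gas phase this step's barrier is 15.3 kcal/mol; in a conductor-like polarizable continuum model of toluene it is 16.7 kcal/mol, and the shift is +1.4 kcal/mol. Taking the 249 counted steps of the class together, eight of ten shifts lie from +1.0 kcal/mol to +1.7 kcal/mol, around a median of +1.4 kcal/mol; this step is one of the counted; it lies within that span. When a further step of the class is taken up, to get the barrier in the conductor-like model of toluene, add 1.4 kcal/mol to the one in the gas phase, plus or minus 0.4 kcal/mol (so far does the span reach from its median); such a margin leaves the continuum model's own error aside. Put to this step, the rule gives 15.3 kcal/mol plus 1.4 kcal/mol, or 16.7 kcal/mol: to the tenth the barrier computed in the conductor-like model of toluene; without the 1.4 kcal/mol of the rule the gap is 1.4 kcal/mol. This step's gas-phase barrier is better taken from ωB97M-V/def2-TZVP, which on the same geometries gives 24.9 kcal/mol.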